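Which end of this alkyne ends up bonded to the oxygen of the nitrone, the substituted carbon or the bare one?

Let us start with the two molecules as drawn. The nitrone is `C/[N+:8]([O-:9])=[CH:2]/C1CC1`. Its carbon, C2, carries a cyclopropyl group and a hydrogen and is double-bonded to N8. N8 carries a methyl group and O9, with a formal positive charge on N8 and a formal negative charge on O9. The alkyne is `CCOC[C:3]#[CH:4]`. Its end C4 carries a hydrogen and nothing else, and its other end, C3, carries the ethoxymethyl arm.

Now the fork. C2 and O9 are the two ends that must bond to the alkyne, and the alkyne can meet them in two orientations. On the substituted carbon at oxygen path, `C/[N+:8]([O-:9])=[CH:2]/C1CC1.CCOC[C:3]#[CH:4]>>CCOC[C:3]1=[CH:4][C@@H:2](C2CC2)[N:8](C)[O:9]1`, C2-C4 forms and O9-C3 forms, which gives `CCOCC1=C[C@@H](C2CC2)N(C)O1`. On the substituted carbon at carbon path, `C/[N+:8]([O-:9])=[CH:2]/C1CC1.CCOC[C:3]#[CH:4]>>CCOC[C:3]1=[CH:4][O:9][N:8](C)[C@@H:2]1C1CC1`, C2-C3 forms and O9-C4 forms, which gives `CCOC[C:3]1=[CH:4][O:9][N:8](C)[C@@H:2]1C1CC1`. Each product holds a five-membered ring. In both products C2-N8 drops to a single bond and C3-C4 drops to a double bond.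

What would one expect from the drawings alone? The forecaster reasoned that the ethoxymethyl arm would polarize the alkyne only weakly. The forecaster expected that bonding C2 to C4 would keep the cyclopropyl group and the ethoxymethyl arm apart. It reasoned that C2 should be the electrophilic end of the dipole and C4 the nucleophilic end of the alkyne. The forecaster thought that these two effects would point the same way and would stay mild. The forecaster expected that the substituted carbon at oxygen path would have the lower barrier and that a definite gap would separate the two.

What follows is electronic energy at ωB97M-V/def2-TZVP on geometries from B3LYP-D3(BJ)/def2-SVP in the gas phase, with each barrier counted from the separated molecules, wherever nothing else is named. The blind forecast that the substituted carbon at oxygen path would have the lower barrier holds: the barrier in electronic energy above the separated molecules at ωB97M-V/def2-TZVP//B3LYP-D3(BJ)/def2-SVP in the gas phase on the substituted carbon at oxygen path, 12.5 kcal/mol, is lower than that on the substituted carbon at carbon path, 14.2 kcal/mol. As for the size of the gap, the blind forecast of 1.5 kcal/mol for the gap by which the substituted carbon at oxygen path would lie below the other, both barriers taken in electronic energy above the separated molecules at ωB97M-V/def2-TZVP//B3LYP-D3(BJ)/def2-SVP in the gas phase, came out 0.2 kcal/mol too small, which counts as a hit.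

The substituted carbon at oxygen path is favoured over the substituted carbon at carbon path, of the paths computed, and the barrier in electronic energy above the separated molecules at ωB97M-V/def2-TZVP//B3LYP-D3(BJ)/def2-SVP in the gas phase of the substituted carbon at carbon path lies 1.7 kcal/mol above that of the substituted carbon at oxygen path.

Now let us look inside the two transition states. The bond orders are of Wiberg's kind, in the IAO basis and the charges are IAO charges, at B3LYP-D3(BJ)/def2-SVP. Where do the two saddle points stand along their paths? The transition state is early in both paths. The two paths are about the same in the mean share of their change in bond order that the two forming bonds have made and the charge on C2, all at the transition state.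

How evenly does each path make its two new bonds? The synchronicity at the transition state of the substituted carbon at carbon path, 0.99, is larger than that at the transition state of the substituted carbon at oxygen path, 0.89. Looking at the bonds themselves, O9-C4 and C2-C3 are about equally far along at the transition state of the substituted carbon at carbon path.

The charges can be read atom by atom. The substituted carbon at oxygen path shows -0.45 e on O9 at the transition state of the substituted carbon at oxygen path, -0.28 e on C4 and 0.00 e on C3. The substituted carbon at carbon path shows -0.43 e on O9 at the transition state of the substituted carbon at carbon path, -0.13 e on C3 and -0.16 e on C4.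

Beyond the saddle points lie the two products. The reaction energy in electronic energy between the separate, relaxed molecules of the two sides at ωB97M-V/def2-TZVP//B3LYP-D3(BJ)/def2-SVP in the gas phase on the substituted carbon at carbon path, -50.5 kcal/mol, is lower than that on the substituted carbon at oxygen path, -49.3 kcal/mol.

A second pair of barriers stands beside the first: the barrier in electronic energy above the separated molecules at B3LYP-D3(BJ)/def2-SVP in the gas phase on the substituted carbon at oxygen path, 7.7 kcal/mol, is lower than that on the substituted carbon at carbon path, 9.3 kcal/mol.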